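`O=[C:6]=[CH:9]F.Fc1cc(F)cc([CH:4]=[O:5])c1>>O=[C:6]1[C@@H:9](F)[C@H:4](c2cc(F)cc(F)c2)[O:5]1`

`CO[CH:9]=[C:6]=O.Fc1cc(F)cc([CH:4]=[O:5])c1>>CO[C@@H:9]1[C:6](=O)[O:5][C@H:4]1c1cc(F)cc(F)c1`

The pair shown is made of two reactions of a single class: from left to right as drawn, a [2+2] cycloaddition of a ketene with a carbonyl compound to a beta-lactone each time.

Shared core first. In both reactions the left-hand side holds two molecules: a ketene and the same aldehyde, whose aromatic ring carries two fluorines, each meta to the aldehyde carbon. In the aldehyde, C4 is the carbonyl carbon and O5 its oxygen. In the ketene, C6 is the central carbon and C9 the terminal one. The right-hand side is one molecule each time, a beta-lactone with a four-membered ring. Walking round that ring: C6 to C9, C9 to C4, C4 to O5, O5 back to C6.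

Bond changes, the same for both: C9-C4 forms and C6-O5 forms, and these two bonds are absent on the left. C9-C6 drops to a single bond. C4-O5 drops to a single bond.

Now the one difference. The fluoro member has a fluorine on C9, and the methoxy member has a methoxy group there, attached through its oxygen. On each side, that group sits directly on an atom whose bonds change. On the left, C9 is the ketene's terminal carbon. On the right, C9 is the ring carbon between C6 and C4.

Either member's reaction energy is a difference between the separate, relaxed molecules of the two sides: right-hand side less left-hand side; neither kind of energy has structures of its own: structures and harmonic frequencies are those of B3LYP-D3(BJ)/def2-SVP; the level B3LYP-D3(BJ)/def2-SVP and the gas phase are common to the four reaction energies; a difference of 1.0 kcal/mol or less is too close to call; above that, the lower reaction energy is the more negative or less positive one; in the free energies the temperature is 298.15 K and each molecule is an ideal gas at 1 atm; two molecules end as one in both reactions: translation and rotation are given up for vibration, a loss of entropy that the free energy counts and the electronic energy does not.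

For the reaction energy in electronic energy the calculation returns -40.0 kcal/mol for the fluoro member and -37.9 kcal/mol for the methoxy member, so that the fluoro member lies 2.1 kcal/mol lower.

In free energy the reaction energy of the fluoro member is -23.0 kcal/mol and that of the methoxy member -20.7 kcal/mol; the difference comes to 2.3 kcal/mol, and the lower value belongs to the fluoro member.

Run the methoxy member's reaction forwards and the fluoro member's backwards, on paper: the energy of that exchange is the methoxy member's reaction energy less the fluoro member's.

The fluoro member's reaction energy shifts by +17.0 kcal/mol between electronic energy and free energy; the methoxy member's shifts by +17.2 kcal/mol; that takes the difference from +2.1 kcal/mol to +2.3 kcal/mol: a change of 0.2 kcal/mol.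

In this class, where 461 pairs of 357 reactions are counted, this change of the kind of energy shifts a reaction energy by 18.1 kcal/mol and the difference within a pair by 0.3 kcal/mol, median sizes; in eight pairs out of ten the difference changes by at most 0.7 kcal/mol; 393 pairs can be ranked in electronic energy, and in free energy the ranking is unchanged in 378, reversed in none and lost, as too close, in 15; this pair is part of that count.

In the case of one more pair from this class, estimate the difference in free energy by the one in electronic energy; eight times out of ten the two lie within 0.7 kcal/mol; the ranking is kept in 378 of 393 ranked pairs; the 0.3 kcal/mol of a difference compares with 18.1 kcal/mol for a reaction energy on its own: at least double; the accuracy of the harmonic treatment is not what these counts test.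

This pair's own difference changes by 0.2 kcal/mol between the two settings, within the rule's 0.7 kcal/mol; in electronic energy as in free energy, the lower reaction energy belongs to the fluoro member.

How often such an estimate holds was counted on some computed cases of the class; for further cases it may hold less often.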